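In `CC(C)O[C@H](C)[CH:5]=[O+:3][BH-:1](C)C>>CC(C)O[C@H](C)[CH2:5][O:3][B:1](C)C`, H1-C5 has to be made and B1-H1 has to be broken. As drawn, from left to right, this step is a hydride shift from boron to carbon in the Lewis adduct of a borane and a carbonyl compound. The structure on the left carries a formal negative charge on B1 and a formal positive charge on O3. B1 also bears two methyl groups and H1, and C5 is doubly bonded to O3. The carbon attached to C5 carries a methyl group and an isopropoxy group. On the right both formal charges are gone, B1 bears the two methyl groups and O3, and C5 holds the former H1. C5-O3 drops to a single bond. B1-O3 is drawn single on both sides.

How high is the saddle point between these two structures? What becomes of that number when the method behind the energies changes and the geometries stay fixed? What does a continuum solvent do to it? And where does the step end, relative to where it began?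

Any barrier needs its terms stated, and in this discussion unless something else is named, an energy here is an electronic energy at ωB97M-V/def2-TZVP on geometries from B3LYP-D3(BJ)/def2-SVP in the gas phase, and a barrier is counted from the reactant at its lowest located minimum. For the saddle point of this step, the calculation finds a 12.8 kcal/mol barrier in electronic energy above the reactant at its lowest located minimum at ωB97M-V/def2-TZVP//B3LYP-D3(BJ)/def2-SVP in the gas phase.

That figure is one choice among several, each applied to the same saddle point and the same minima. Across the methods examined, the barrier in electronic energy above the reactant at its lowest located minimum in the gas phase, always with the saddle point and the minima on both sides as optimised at B3LYP-D3(BJ)/def2-SVP, comes to 13.0 kcal/mol at B3LYP-D3(BJ)/def2-SVP, 15.2 kcal/mol at B3LYP/6-31G(d), 12.9 kcal/mol at M06-2X/6-311+G(d,p), 12.4 kcal/mol at ωB97X-D/6-311+G(d,p) and 12.8 kcal/mol at ωB97M-V/def2-TZVP. Each entry can also be read against the method that produced the geometries. Taken one at a time, set against B3LYP-D3(BJ)/def2-SVP, B3LYP/6-31G(d)//B3LYP-D3(BJ)/def2-SVP raises the barrier, counted from the reactant at its lowest located minimum, by 2.2 kcal/mol, both in electronic energy in the gas phase. In the second comparison, set against B3LYP-D3(BJ)/def2-SVP, M06-2X/6-311+G(d,p)//B3LYP-D3(BJ)/def2-SVP moves the barrier, counted from the reactant at its lowest located minimum, by 0.1 kcal/mol, which counts as about the same, both in electronic energy in the gas phase. In the third, set against B3LYP-D3(BJ)/def2-SVP, ωB97X-D/6-311+G(d,p)//B3LYP-D3(BJ)/def2-SVP moves the barrier, counted from the reactant at its lowest located minimum, by 0.6 kcal/mol, which counts as about the same, both in electronic energy in the gas phase. These are differences between methods at fixed geometries, and they carry no ruling on which method is right.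

A continuum solvent comes in last, with two models for each of two solvents. The first solvent is treated in two ways. In one, going from the gas phase to a conductor-like polarizable continuum model of acetonitrile at B3LYP-D3(BJ)/def2-SVP, in electronic energy, raises the barrier, counted from the reactant at its lowest located minimum, by 2.5 kcal/mol. In the other, going from the gas phase to the SMD (solvation model based on density) continuum model of acetonitrile at B3LYP-D3(BJ)/def2-SVP, in electronic energy, raises the barrier, counted from the reactant at its lowest located minimum, by 3.5 kcal/mol. The second solvent receives the same two treatments. In one, going from the gas phase to a conductor-like polarizable continuum model of toluene at B3LYP-D3(BJ)/def2-SVP, in electronic energy, raises the barrier, counted from the reactant at its lowest located minimum, by 1.4 kcal/mol. In the other, going from the gas phase to the SMD (solvation model based on density) continuum model of toluene at B3LYP-D3(BJ)/def2-SVP, in electronic energy, raises the barrier, counted from the reactant at its lowest located minimum, by 1.9 kcal/mol.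

There remains the question of where the step leads. The step shows a reaction energy of -46.1 kcal/mol in electronic energy between the minima at the two ends of the path at ωB97M-V/def2-TZVP//B3LYP-D3(BJ)/def2-SVP in the gas phase. The path shows a reaction energy of -46.3 kcal/mol in electronic energy between the minima at the two ends of the path at B3LYP-D3(BJ)/def2-SVP in the gas phase.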